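`C[C:6](=[CH2:3])[CH-:8][N+:5]#[C:2]c1c(F)c(F)c(F)c(F)c1F>>C[C:6]1=[CH:8][N:5]=[C:2](c2c(F)c(F)c(F)c(F)c2F)[CH2:3]1`

`COC(=O)c1ccc([C:2]#[N+:5][CH-:8][C:6](C)=[CH2:3])cc1>>COC(=O)c1ccc([C:2]2=[N:5][CH:8]=[C:6](C)[CH2:3]2)cc1`

One class holds both reactions shown: taken from left to right as drawn, either one is a 1,5-electrocyclisation of a C-vinyl nitrile ylide.

Both the pentafluorophenyl member and the 4-(methoxycarbonyl)phenyl member start from the same open chain of five atoms. At one end is the methylene carbon C3, double-bonded to C6, which also bears a methyl group. C6 is bonded to C8, which has one hydrogen and the formal negative charge. C8 is bonded to N5, which has the formal positive charge, and N5 is triple-bonded to C2, which stands at the other end and holds an aryl ring. The right-hand side of each reaction is a neutral molecule with a five-membered ring. The ring atoms are C2, C3, C6, C8 and N5.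

The new bond is C2-C3, and it closes the ring. No link between two atoms is gone. C6-C3 drops to a single bond, and C8-C6 rises to a double bond. C2-N5 is drawn triple on the left and double on the right. Both formal charges are gone on the right.

The one group that changes is the aryl ring on C2. In the pentafluorophenyl member, all five free ring positions carry fluorine. In the 4-(methoxycarbonyl)phenyl member, a methyl ester stands on the ring carbon opposite the point of attachment. On both sides of each reaction, the aryl ring sits directly on C2, an atom whose bonds change. The fluorine atoms and the ester group stand further off, out on that ring.

The four numbers rest on the structures optimised at B3LYP-D3(BJ)/def2-SVP, on which the harmonic frequencies are computed at the same level; both reaction energies are defined alike: the difference between the reactant and the product, each at its lowest located minimum, with the left-hand side subtracted; reaction energies are ranked with their signs, the more negative being the lower, and not ranked at 1.0 kcal/mol or less apart; what is compared throughout is the reaction energy at B3LYP-D3(BJ)/def2-SVP in the gas phase; zero-point correction means adding, for each molecule, the energy that its harmonic vibrations keep at absolute zero. The reaction energies in electronic energy are -40.4 kcal/mol (the pentafluorophenyl member) and -43.3 kcal/mol (the 4-(methoxycarbonyl)phenyl member): the 4-(methoxycarbonyl)phenyl member is lower in reaction energy by 2.9 kcal/mol. For the reaction energy in the zero-point-corrected energy the calculation returns -38.9 kcal/mol for the pentafluorophenyl member and -41.4 kcal/mol for the 4-(methoxycarbonyl)phenyl member: a difference of 2.5 kcal/mol, and the 4-(methoxycarbonyl)phenyl member lies lower. The difference, the 4-(methoxycarbonyl)phenyl member's reaction energy less the pentafluorophenyl member's, is itself a reaction energy: that of a formal exchange, the 4-(methoxycarbonyl)phenyl member's reaction run forwards and the pentafluorophenyl member's run backwards. The pentafluorophenyl member's reaction energy shifts by +1.5 kcal/mol between electronic energy and the zero-point-corrected energy; the 4-(methoxycarbonyl)phenyl member's shifts by +1.9 kcal/mol; with its sign, the difference is -2.9 kcal/mol before and -2.5 kcal/mol after the change, 0.4 kcal/mol apart. From 98 reactions of this class 112 pairs were formed and counted: the median shift of a reaction energy is 1.9 kcal/mol in size, the median change of a difference 0.2 kcal/mol; eight in ten differences change by 0.4 kcal/mol or less; a lower member can be named in electronic energy in 81 pairs: in the zero-point-corrected energy the same member is lower in 80, the other in none, and the call is too close in 1; that count includes this pair. For one more pair from the class, the difference in the zero-point-corrected energy can be put equal to the one in electronic energy, a rule that is off by 0.4 kcal/mol or less eight times out of ten; the ranking is kept in 80 of 81 ranked pairs; for a single reaction energy the median shift is 1.9 kcal/mol, two times the difference's 0.2 kcal/mol or more; the 0.4 kcal/mol reflects how the differences scatter, not how accurate the harmonic treatment is. Carried over unchanged, this pair's difference would be off by 0.4 kcal/mol, within the 0.4 kcal/mol allowed; the 4-(methoxycarbonyl)phenyl member stays the lower member, in electronic energy and in the zero-point-corrected energy.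

How often such an estimate holds was counted on some computed cases of the class; for further cases it may hold less often.

With the geometries unchanged, a better level, ωB97M-V/def2-TZVP, gives electronic reaction energies of -48.2 kcal/mol for the pentafluorophenyl member and -51.0 kcal/mol for the 4-(methoxycarbonyl)phenyl member.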